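Let us put the step on the board: `C[C:8](/[CH:9]=[C:4](/C1CC1)[CH:2]=[CH2:3])=[C:7]=O>>C[C:8]1=[CH:9][C:4](C2CC2)=[CH:2][CH2:3][C:7]1=O`. One bond has to be made, C7-C3, and it joins the ketene carbon C7 to the methylene end C3. Nothing is drawn as breaking outright. Instead, C7-C8 drops to a single bond, C9-C4 drops to a single bond and C2-C3 drops to a single bond, while C8-C9 rises to a double bond and C4-C2 rises to a double bond. C4 carries a cyclopropyl group and C8 a methyl group on both sides of the arrow. The six atoms C7, C8, C9, C4, C2 and C3 make up the ring of the product. The step drawn here, read from left to right, is a six-electron ring closure of a dienylketene to a cyclohexa-2,4-dienone.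

We optimise the saddle point and the minima on both sides at B3LYP-D3(BJ)/def2-SVP, and every other level on our board is a single point on those geometries. That leaves three open questions. How high is the saddle point above the reactant? How much energy comes back by the time the ring is closed? And how far does each number differ when we change the level and leave the structures alone?

The setting, unless another is named: electronic energy, B3LYP-D3(BJ)/def2-SVP, the gas phase; a barrier is measured from the reactant at its lowest located minimum. For the climb to the saddle point, the calculation gives a barrier of 10.1 kcal/mol in electronic energy above the reactant at its lowest located minimum at B3LYP-D3(BJ)/def2-SVP in the gas phase. The step as a whole comes with a -31.3 kcal/mol reaction energy in electronic energy between the reactant and the product, each at its lowest located minimum at B3LYP-D3(BJ)/def2-SVP in the gas phase.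

Now we keep the functional of the geometry's level and exchange the basis set. On the same structures we write down a barrier of 9.6 kcal/mol in electronic energy above the reactant at its lowest located minimum at B3LYP-D3(BJ)/6-31G(d)//B3LYP-D3(BJ)/def2-SVP in the gas phase. The whole step then carries a -32.0 kcal/mol reaction energy in electronic energy between the reactant and the product, each at its lowest located minimum at B3LYP-D3(BJ)/6-31G(d)//B3LYP-D3(BJ)/def2-SVP in the gas phase. Going from B3LYP-D3(BJ)/def2-SVP to B3LYP-D3(BJ)/6-31G(d)//B3LYP-D3(BJ)/def2-SVP, in electronic energy in the gas phase, moves the barrier, counted from the reactant at its lowest located minimum, by 0.5 kcal/mol, which counts as about the same.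

Let us move to another functional, on the basis set of the geometry's level. This single point comes to a barrier of 9.3 kcal/mol in electronic energy above the reactant at its lowest located minimum at PBE0-D3(BJ)/def2-SVP//B3LYP-D3(BJ)/def2-SVP in the gas phase. For the step as a whole we note a -35.8 kcal/mol reaction energy in electronic energy between the reactant and the product, each at its lowest located minimum at PBE0-D3(BJ)/def2-SVP//B3LYP-D3(BJ)/def2-SVP in the gas phase. Going from B3LYP-D3(BJ)/def2-SVP to PBE0-D3(BJ)/def2-SVP//B3LYP-D3(BJ)/def2-SVP, in electronic energy in the gas phase, moves the barrier, counted from the reactant at its lowest located minimum, by 0.8 kcal/mol, which counts as about the same.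

We hold on to that functional and exchange the basis set. Our next entry on the board is a barrier of 10.2 kcal/mol in electronic energy above the reactant at its lowest located minimum at PBE0-D3(BJ)/def2-TZVP//B3LYP-D3(BJ)/def2-SVP in the gas phase. Beside it we write a -33.0 kcal/mol reaction energy in electronic energy between the reactant and the product, each at its lowest located minimum at PBE0-D3(BJ)/def2-TZVP//B3LYP-D3(BJ)/def2-SVP in the gas phase. Going from B3LYP-D3(BJ)/def2-SVP to PBE0-D3(BJ)/def2-TZVP//B3LYP-D3(BJ)/def2-SVP, in electronic energy in the gas phase, moves the barrier, counted from the reactant at its lowest located minimum, by 0.1 kcal/mol, which counts as about the same.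

A third functional comes up now, on the basis set of our opening single point. The same three structures yield a barrier of 12.3 kcal/mol in electronic energy above the reactant at its lowest located minimum at M06-2X/6-31G(d)//B3LYP-D3(BJ)/def2-SVP in the gas phase. The step as a whole now stands at a -33.4 kcal/mol reaction energy in electronic energy between the reactant and the product, each at its lowest located minimum at M06-2X/6-31G(d)//B3LYP-D3(BJ)/def2-SVP in the gas phase. Going from B3LYP-D3(BJ)/def2-SVP to M06-2X/6-31G(d)//B3LYP-D3(BJ)/def2-SVP, in electronic energy in the gas phase, raises the barrier, counted from the reactant at its lowest located minimum, by 2.2 kcal/mol.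

One level remains on the board, and it differs from the geometry's level in both functional and basis set. Here we note a barrier of 13.7 kcal/mol in electronic energy above the reactant at its lowest located minimum at ωB97X-D/6-311+G(d,p)//B3LYP-D3(BJ)/def2-SVP in the gas phase. Next to it goes a -32.3 kcal/mol reaction energy in electronic energy between the reactant and the product, each at its lowest located minimum at ωB97X-D/6-311+G(d,p)//B3LYP-D3(BJ)/def2-SVP in the gas phase. Going from B3LYP-D3(BJ)/def2-SVP to ωB97X-D/6-311+G(d,p)//B3LYP-D3(BJ)/def2-SVP, in electronic energy in the gas phase, raises the barrier, counted from the reactant at its lowest located minimum, by 3.6 kcal/mol.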